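What sits on and next to the reacting atoms? In the reactant `C[CH:1](C)[C:4](O)(C[C:3](N)=[O:8])[OH:5]`, C4 carries two hydroxyl groups, the isopropyl carbon C1 and a methylene group. One of the hydroxyl groups is O5 with its hydrogen H5. The methylene group links C4 to C3, the carbon of a primary amide, which bears the amino group and is double-bonded to O8.

Which bonds have to change to give `C[CH:1](C)[C:3](N)(C[C:4](O)=[O:5])[OH:8]`? C4-C1 breaks and C1-C3 forms, so the isopropyl group sits on C3 in the product. O5-H5 breaks and O8-H5 forms, so the hydrogen sits on the former amide oxygen. C4-O5 rises to a double bond, and C4 is then the carbon of a carboxylic acid. C3-O8 drops to a single bond, and C3 is then a saturated carbon with an amino group, a hydroxyl group and the isopropyl group. The reacting atoms form a ring of six atoms at the saddle point.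

What would one expect from the structures alone? The forecaster reasoned that a saturated carbon handed between two carbons has nothing to stabilise it, so that the shift should be costly. It thought the hydroxyl groups on C4 would push electron density toward the departing carbon, and it thought O8 would pull the proton as C3 became tetrahedral. The barrier was still expected to be very high. The forecaster pictured the proton near the middle between the two oxygens and somewhat closer to O5. It reasoned that the old bond to O5 would nevertheless have given up a greater share of its bond order than the new bond to O8 had won, so the breaking bond should be the further along of the two.

Where do the four atoms pairs stand at the saddle point? The geometry shows C1-C3 at 2.50 Å and O8-H5 at 1.04 Å and C4-C1 at 2.26 Å and O5-H5 at 1.50 Å at the transition state. On the new bond to hydrogen: the forecast of 1.28 Å for O8-H5 was 0.24 Å too long. On the old one: the forecast of 1.18 Å for O5-H5 was 0.32 Å too short.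

How far has each bond changed? A word on the measures used: charges are IAO charges and bond orders are Wiberg bond orders in the IAO basis, at B3LYP-D3(BJ)/def2-SVP on the data set's geometries. For the hydrogen, O5-H5 has made 76% of its change in bond order at the transition state, and O8-H5 has made 74% of its change in bond order. On these two bonds: the blind forecast that O5-H5 would be further along than O8-H5 at the transition state does not hold: O5-H5 and O8-H5 are about equally far along at the transition state. For the carbon shift, C4-C1 has made 65% of its change in bond order at the transition state, and C1-C3 has made 24% of its change in bond order. Between the two carbon-carbon bonds, C4-C1 is further along than C1-C3 at the transition state. The calculation gives a C4-C1 bond order of 0.33 at the transition state and a C1-C3 bond order of 0.23.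

What charge does the isopropyl carbon carry between its two partners? The calculation gives -0.30 e on C1, with 0.49 e on C4 and 0.42 e on C3.

Where does the saddle point lie between the two sides? In the bond orders, on average the four forming and breaking bonds stand at 60% of their change in bond order, and this is a central transition state.

How high is the barrier? The convention comes before the number: unless something else is named, an energy here is an electronic energy at B3LYP-D3/TZVP in the gas phase, and a barrier is counted from the reactant as the data set optimised it on its own. Bond orders and charges are ours, at B3LYP-D3(BJ)/def2-SVP on the geometries of the RGD1 data set; the energies are that set's own, at B3LYP-D3/TZVP; the set assigned the saddle point to this reaction with a trained classifier, and it reports no path followed from it at a DFT level. The calculation gives a barrier in electronic energy at B3LYP-D3/TZVP in the gas phase (above the reactant as the data set optimised it on its own) that comes to 67.9 kcal/mol. On this height: the blind forecast of 55.0 kcal/mol for the barrier in electronic energy at B3LYP-D3/TZVP in the gas phase (above the reactant as the data set optimised it on its own) was 12.9 kcal/mol too low.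

How do the two sides compare? The calculation gives a 3.9 kcal/mol reaction energy in electronic energy at B3LYP-D3/TZVP in the gas phase (between the molecules of the two sides, each as the data set optimised it on its own). For the way back it gives a reverse barrier of 64.0 kcal/mol in electronic energy at B3LYP-D3/TZVP in the gas phase (above the product as the data set optimised it on its own).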